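`N#C[C:1]([CH:3]=[CH2:2])=[CH2:4].C[C:9](c1ccccc1)=[S:7]>>C[C@@:9]1(c2ccccc2)[CH2:2][CH:3]=[C:1](C#N)[CH2:4][S:7]1`

`N#C[C:1]([CH:3]=[CH2:2])=[CH2:4].C[C:9](C1CC1)=[S:7]>>C[C@:9]1(C2CC2)[CH2:2][CH:3]=[C:1](C#N)[CH2:4][S:7]1`

Each of the two reactions drawn here, read from left to right, is a hetero-Diels-Alder reaction of a diene with a thiocarbonyl compound.

Same in both the phenyl member and the cyclopropyl member: the diene. It is a four-carbon chain with double bonds between C1 and C4 and between C2 and C3, a single bond joining C1 to C3, and a cyano group on the inner carbon C1. Its ends, C2 and C4, are methylene carbons. The thiocarbonyl compound has a shared core too: a carbon-sulfur double bond between C9 and S7, with a methyl group on C9.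

Two new bonds form in each reaction: C2-C9 and C4-S7. No pair of bonded atoms comes apart. C9-S7 drops to a single bond, as do C2-C3 and C1-C4, and C3-C1 rises to a double bond.

The one group that is changed sits on C9: a phenyl ring in the phenyl member, a cyclopropyl ring in the cyclopropyl member. C9 is itself a reacting atom, one that gains a bond, so the changed group is attached directly to the reacting core.

Each product is a six-membered ring with one sulfur atom; going round it, the atoms are S7, C4, C1, C3, C2 and C9. The ring double bond lies between C1 and C3, the cyano group stays on C1, and C9, bonded to both S7 and C2, carries the methyl group and the member's own group.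

Both levels use one set of geometries, optimised at B3LYP-D3(BJ)/def2-SVP; no lower barrier is named where the two lie within 1.0 kcal/mol; either member's barrier starts from the separated molecules; the barriers are given in electronic energy, in the gas phase.

The phenyl member comes to a barrier of 18.5 kcal/mol at B3LYP/def2-SVP, the cyclopropyl member to one of 19.2 kcal/mol: 0.7 kcal/mol apart, and so too close to call.

At B3LYP-D3(BJ)/def2-SVP the barrier is 5.0 kcal/mol for the phenyl member and 7.9 kcal/mol for the cyclopropyl member: the phenyl member has the lower barrier, by 2.9 kcal/mol.

The barriers move by -13.5 kcal/mol for the phenyl member and by -11.3 kcal/mol for the cyclopropyl member between B3LYP/def2-SVP and B3LYP-D3(BJ)/def2-SVP; taken as the cyclopropyl member's barrier less the phenyl member's, the gap is +0.7 kcal/mol at B3LYP/def2-SVP and +2.9 kcal/mol at B3LYP-D3(BJ)/def2-SVP, a move of 2.2 kcal/mol.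

Across 80 counted pairs of 107 reactions in this class, 11.7 kcal/mol is the median size of a barrier's move and 0.5 kcal/mol that of a gap's; eight of ten gaps move by 1.2 kcal/mol or less; 46 of the pairs have a gap that is called at B3LYP/def2-SVP: at B3LYP-D3(BJ)/def2-SVP the order is kept in 38 of these, turned round in 1 and too close to call in 7; this pair is among those counted.

For a further pair of this class, the gap at B3LYP-D3(BJ)/def2-SVP is usually found within 1.2 kcal/mol of the gap at B3LYP/def2-SVP; against a gap's 0.5 kcal/mol, a barrier's own median move is 11.7 kcal/mol: twice as much or more; these numbers are on the change of level alone, not on how true either level is.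

The gap of this pair moves by 2.2 kcal/mol, which lies beyond the 1.2 kcal/mol that covers eight cases of ten; and an order that cannot be called at B3LYP/def2-SVP is called at B3LYP-D3(BJ)/def2-SVP: the lower barrier is the phenyl member's.

How often such an estimate holds was counted on some computed cases of the class; for further cases it may hold less often.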